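`CC[N+:8](=[CH2:1])[O-:5].CC(=O)OC[C:9]#[C:3]C`

Look at what is drawn before anything else. The nitrone `[CH2:1]=[N+:8]([O-:5])CC` has an unsubstituted methylene at C1, its oxygen at O5 and an ethyl group on N8. You pair it with an alkyne that carries a methyl group on C3 and a varied group on C9: the acetoxymethyl group in `C[C:3]#[C:9]COC(C)=O`, the 1,3-dioxolan-2-yl group in `C[C:3]#[C:9]C1OCCO1`. In the acetoxymethyl group a methylene stands on C9, and the ester oxygen sits one atom further out. In the 1,3-dioxolan-2-yl group a ring carbon bearing two oxygens stands on C9. Here are the two reactions: `CC[N+:8](=[CH2:1])[O-:5].CC(=O)OC[C:9]#[C:3]C>>CC[N:8]1[CH2:1][C:9](COC(C)=O)=[C:3](C)[O:5]1` and `CC[N+:8](=[CH2:1])[O-:5].C[C:3]#[C:9]C1OCCO1>>CC[N:8]1[CH2:1][C:9](C2OCCO2)=[C:3](C)[O:5]1`. In each, C1-C9 forms and O5-C3 forms. Where does the change sit, then? On C9, an atom that gains a bond.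

What would you expect from the structures alone? The forecaster reasoned that both groups would act through induction only. It expected the acetal carbon to pull more electron density out of the triple bond than the acetoxymethyl group. A more electron-poor alkyne should suit the nitrone and should lower the barrier. The forecaster thought the extra branching at C9 would matter less than that pull, because the nitrone end meeting it is a methylene. The forecaster concluded that the 1,3-dioxolan-2-yl member would have the lower barrier, and it guessed a gap between the two.

Here the level is ωB97M-V/def2-TZVP//B3LYP-D3(BJ)/def2-SVP in the gas phase, energies are told in electronic energy and a barrier is measured from the complex of the two partners, save where something else is named. The blind forecast that the 1,3-dioxolan-2-yl member would have the lower barrier holds: the barrier in electronic energy above the complex of the two partners at ωB97M-V/def2-TZVP//B3LYP-D3(BJ)/def2-SVP in the gas phase for the 1,3-dioxolan-2-yl member, 18.2 kcal/mol, is lower than that for the acetoxymethyl member, 21.0 kcal/mol. Now the size of the gap: the blind forecast of 1.2 kcal/mol for the gap by which the 1,3-dioxolan-2-yl member would lie below the other, both barriers taken in electronic energy above the complex of the two partners at ωB97M-V/def2-TZVP//B3LYP-D3(BJ)/def2-SVP in the gas phase, came out 1.6 kcal/mol too small, which counts as a hit. Going from one member to the other, the barrier in electronic energy above the complex of the two partners at ωB97M-V/def2-TZVP//B3LYP-D3(BJ)/def2-SVP in the gas phase of the 1,3-dioxolan-2-yl member lies 2.8 kcal/mol below that of the acetoxymethyl member.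

What do the two transition states look like? Bond orders are Wiberg bond orders in the IAO basis and charges are IAO charges, at B3LYP-D3(BJ)/def2-SVP. Where on the path do they stand? The transition state is early in both members. Now take C1-C9, the bond at the changed group, and then O5-C3: how far has each come, and what charge sits on the reacting atoms? The two members are about the same in the mean share of their change in bond order that the two forming bonds have made, the charge on C1, the charge on O5, the charge on C9, the charge on C3 and the synchronicity, all at the transition state.

Where does the step end? The reaction energy in electronic energy between the minima at the two ends of the path at ωB97M-V/def2-TZVP//B3LYP-D3(BJ)/def2-SVP in the gas phase for the acetoxymethyl member, -43.8 kcal/mol, is higher than that for the 1,3-dioxolan-2-yl member, -45.5 kcal/mol.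

One last question: how far do the barriers hang on the method? The acetoxymethyl member has a barrier of 19.0 kcal/mol in electronic energy above the complex of the two partners at B3LYP-D3(BJ)/def2-SVP in the gas phase for the acetoxymethyl member. The 1,3-dioxolan-2-yl member has a barrier of 15.7 kcal/mol in electronic energy above the complex of the two partners at B3LYP-D3(BJ)/def2-SVP in the gas phase for the 1,3-dioxolan-2-yl member.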